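The path starts at its reactant end, where every bond is as drawn on the left of `Fc1cccc([C@H:4]([CH:3]=[CH2:5])[O:8][C:1]#[N:9])c1>>Fc1cccc(/[CH:4]=[CH:3]/[CH2:5][N:9]=[C:1]=[O:8])c1`. As drawn, from left to right, this step is a [3,3]-sigmatropic rearrangement of an allylic cyanate or thiocyanate to an isocyanate or isothiocyanate. The reactant here is an allylic cyanate. Its oxygen O8 joins two carbons: C4, the one stereocentre of the molecule, and C1, the carbon of the cyano group, whose triple bond runs to the terminal nitrogen N9. C1, O8 and N9 carry no further substituent. Besides O8, C4 carries one hydrogen, a vinyl group and an aryl ring. The vinyl group consists of C3, with one hydrogen, doubly bonded to C5, a methylene end with nothing else on it. The aryl ring is a benzene ring of six carbons, and it has a fluorine at the meta position to the ring carbon attached to C4. That fluorine stands on no reacting atom. In this structure, N9 and C5 share no bond.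

On the right of the arrow stands an allylic isocyanate, an isomer of the reactant: no atom enters or leaves. Here C5 is a methylene group between C3 and N9, and N9 is the nitrogen of the isocyanate group, with C1 as its central carbon and O8 as its terminal oxygen. C3 and C4 now make up the alkene, drawn trans, each with one hydrogen, and the aryl ring stands on C4. The stereocentre at C4 is gone in the product.

Between the two ends, N9-C5 forms and O8-C4 breaks. Four further bonds among the reacting atoms change their order. C1-O8 rises to a double bond, and C4-C3 rises to a double bond. C3-C5 drops to a single bond, and N9-C1 drops to a double bond. The double bond of the allyl unit has thus moved by one position, and the unit of O8, C1 and N9 is attached through its other end. At the saddle point the reacting atoms N9, C1, O8, C4, C3 and C5 form a ring of six atoms.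

A bond's progress is the share made of its change in Wiberg bond order from end to end of the path; the energies, electronic, in the gas phase, at B3LYP-D3(BJ)/def2-SVP, count from the minimum at the reactant end of the path. The barrier comes to 9.6 kcal/mol, the reaction energy to -34.7 kcal/mol. The saddle point in numbers: N9-C5 2.67 Å (bond order 0.11) and O8-C4 1.99 Å (bond order 0.37). There the two forming and breaking bonds have come 34% of their way on the mean; in its class, 162 steps computed alike, the median is 38% and eight of ten lie between 34% and 41%: this step lies at the lower edge of that span, within a point of its end. Cut in two at their median reaction energy, -29.8 kcal/mol, these steps part so: the more downhill half has its saddle points at a median of 36%, the other half at 40%: in this class the bonds have come less far at the saddle points of the more downhill steps; this step is of the more downhill half. Three classes computed alike, in the order of their median reaction energies, each with that median and with the median of how far the bonds have come at its saddle points: 165 steps of the kind a Curtius rearrangement: -47.7 kcal/mol, 35%; this step's own class, 162 steps: -29.8 kcal/mol, 38%; 32 steps of the kind a [2+2] cycloreversion of a cyclobutanone to a ketene and an alkene: +22.7 kcal/mol, 52%. In this step's class the bonds have come within 4 points of the class's median in eight of ten or more of the steps: so much to allow for on a next step of the class; less far the more downhill that next step is. For steps of this kind the more reliable ωB97M-V/def2-TZVP puts the reaction energy about 6 kcal/mol higher than B3LYP-D3(BJ)/def2-SVP does, which would make it about -29 kcal/mol for this step. ωB97M-V/def2-TZVP also gives this step a barrier of 15.2 kcal/mol. At ωB97M-V/def2-TZVP the median reaction energy for this step's class would be about -24 kcal/mol in place of -29.8 kcal/mol. At ωB97M-V/def2-TZVP the median reaction energy for the Curtius rearrangement would be about -56 kcal/mol in place of -47.7 kcal/mol.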